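What could the forecaster see, and what stayed hidden from it? It saw the structures and the bonds that change, and it saw no number of the calculation. The step as drawn is `C(n1c2c(cccc2)cc(c1=O)[CH:1]=[O:5])C#Cc1ccc(OC)cc1.C1[CH:9]=[C:6]([N:2]2CCC[C@H]2C(=O)[OH:3])CCC1>>O=C([C@H]1/[N+:2](CCC1)=[C:6]1/[C@H:9]([C@@H:1](c2c(=O)n(c3c(c2)cccc3)CC#Cc2ccc(cc2)OC)[OH:5])CCCC1)[O-:3]`.

The drawing shows an addition of a proline enamine to an aldehyde.

What can be read off the drawing? C1 is the aldehyde carbon of the substrate, and C9 is the enamine carbon of the cyclohexanone proline enamine. C1-C9 forms between them. H3-O3 breaks in the carboxylic acid, and O5-H3 forms on the aldehyde oxygen. N2-C6 becomes double on a positive nitrogen, while C6-C9 and C1-O5 each drop to a single bond. The product carries a hydroxyl group on C1 and a carboxylate on the proline ring.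

The forecaster pictured one cyclic transition state, with the acid handing H3 to O5 as C9 attacks C1. It reasoned that the aldehyde beside the lactam carbonyl should be a good electrophile and that the enamine nitrogen should push strongly into C9. Both features were expected to lower the barrier. The forecaster judged that charge separation should be costly in the gas phase; it reasoned that the proton must therefore move with the forming carbon-carbon bond. The forecaster thought that this coupling should keep the barrier in check. It reasoned that the barrier should mainly pay for pyramidalising the two carbons. The forecaster argued that an alkoxide should be much more basic than a carboxylate, so O5 should pull H3 strongly. It expected H3 close to the centre between O3 and O5, slightly nearer O5. It expected both bonds to H3 to be stretched.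

What has to be known, then? The height of the step comes first.

Both energies and geometries stem from OrbMol v2, which is a neural network potential.

The zero is the complex of both partners, in gas-phase electronic energy.

The computation finds a barrier that comes to 12.0 kcal/mol; the blind forecast of 11.0 kcal/mol for the barrier proved 1.0 kcal/mol too low. The start is one located arrangement of the partners, in one conformer, which need not be the lowest.

And how do the two sides of the step compare? They differ by a reaction energy of -1.6 kcal/mol between the two end minima.

Next comes the question of how far each bond has changed at the transition state. Wiberg bond orders stem from GFN2-xTB.

The carbon-carbon link shows a bond order of 0.46 for C1-C9 in the transition state. The neighbouring bonds show a bond order of 1.29 for C6-C9, a bond order of 1.41 for N2-C6 and a bond order of 1.36 for C1-O5. Around the proton the optimised structure has a bond order of 0.24 for O5-H3 and a bond order of 0.59 for H3-O3.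

What do the distances add? The new link appears with a C1-C9 length of 1.97 Å in the transition state, beside a C1-C9 distance of 1.59 Å at the path's product end.

Where, then, does the proton stand? The acid bond comes with H3-O3 measuring 0.98 Å at the start of the path, and the saddle point has H3-O3 of length 1.08 Å at the transition state. The forecast of 1.24 Å for H3-O3 lay 0.16 Å too long.

O5-H3 in the transition state, 1.37 Å, is longer than H3-O3, 1.08 Å. The product has an O5-H3 length of 0.99 Å at the product end of the path. The blind forecast of 1.19 Å for O5-H3 in the transition state ended up 0.18 Å too short. The potential imitates ωB97M-V in def2-TZVPD. A correction fitted to DFT on steps of this kind lowered the energy of the saddle point by three tenths of a kcal/mol. Zero-point energy is not part of the electronic energies, and a hydrogen moves in this step.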